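How high is the barrier of the step `CC(C)CC(C)(C)[c:2]1[n:3][s:8][c:6](=O)[o:1]1>>CC(C)CC(C)(C)[C:2]#[N+:3][S-:8].O=[C:6]=[O:1]`, how long are the two breaking bonds at its transition state, and where on the path does that transition state stand?

On seeing the structures, the forecaster reasoned that the ring would split into two fragments and that the freed carbon dioxide would supply the driving force. The step drawn here, read from left to right, is a loss of carbon dioxide from a 1,3,4-oxathiazol-2-one to a nitrile sulfide.

The ring as drawn holds five atoms: O1, C2, N3, S8 and C6. C2 carries the tertiary alkyl group, and C6 carries the carbonyl oxygen outside the ring. Two ring bonds break, C2-O1 and S8-C6. C6 leaves with O1 and the carbonyl oxygen as carbon dioxide, and C2, N3 and S8 stay joined as a chain.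

The forecaster judged that the alkyl group would neither give nor take electrons strongly, and it expected only a small effect from that group. It reasoned that the carbonyl on C6 was already in place, so that the departing fragment would need only to straighten at low cost. The forecaster thought the ring itself well bonded, and it judged that this bonding would set the height of the barrier.

For the transition state, the forecaster expected both bonds to be stretched, though unevenly. It reasoned that S8-C6 was the softer and weaker bond and that sulfur would prefer to carry negative charge. It concluded that S8-C6 should be the bond further along, with C2-O1 stretched less. The forecaster argued that the formation of carbon dioxide should pull the saddle back somewhat, and that both bonds should by then have come a good part of their way. It concluded that the transition state would be central.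

The height of the barrier is the first question to settle. Unless something else is named, an energy here is an electronic energy at ωB97X-D/def2-TZVP on geometries from B3LYP-D3(BJ)/def2-SVP in the gas phase, and a barrier is counted from the minimum at the reactant end of the path. The path has a single stage. For this step the calculation gives a 37.7 kcal/mol barrier in electronic energy above the minimum at the reactant end of the path at ωB97X-D/def2-TZVP//B3LYP-D3(BJ)/def2-SVP in the gas phase. The blind forecast of 31.0 kcal/mol for the barrier in electronic energy above the minimum at the reactant end of the path at ωB97X-D/def2-TZVP//B3LYP-D3(BJ)/def2-SVP in the gas phase was 6.7 kcal/mol too low. The step as a whole carries a 13.6 kcal/mol reaction energy in electronic energy between the minima at the two ends of the path at ωB97X-D/def2-TZVP//B3LYP-D3(BJ)/def2-SVP in the gas phase.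

The geometry comes next. The optimised ring starts with C2-O1 measuring 1.37 Å at the reactant end of the path. The saddle point then has C2-O1 measuring 2.07 Å at the transition state. The forecast of 1.95 Å for C2-O1 was 0.12 Å too short, which counts as a hit. The second breaking bond belongs to the sulfur atom, and the ring has S8-C6 measuring 1.79 Å at the reactant end of the path. At the top of the path the computed structure shows S8-C6 measuring 2.16 Å at the transition state. The forecast of 2.35 Å for S8-C6 was 0.19 Å too long.

By bond order is meant the Wiberg bond order in the IAO basis, by charge the IAO charge, at B3LYP-D3(BJ)/def2-SVP. The atoms bound for carbon dioxide show a shift of charge along the path. The oxygen in the ring begins with -0.30 e on O1 at the reactant end of the path, and the saddle point has -0.45 e on O1 at the transition state. Its neighbour in the carbonyl group begins with 0.36 e on C6 at the reactant end of the path, and the saddle point has 0.51 e on C6 at the transition state.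

The last question is how far each bond has travelled on the way to the products. The computed saddle point carries a C2-O1 bond order of 0.25 and an S8-C6 bond order of 0.55. Beside these two stand a C2-N3 bond order of 2.30 and a C6-O1 bond order of 1.54. Set against the two ends of the path, C2-O1 stands at 76% of its change in bond order, and S8-C6 stands at 48% of its change in bond order. The blind forecast that S8-C6 would be the bond further along does not hold. On average the two breaking bonds stand at 62% of their change in bond order. The blind forecast that the transition state would be central does not hold: this is a late transition state.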